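`FC(F)(F)c1cccc(/[CH:4]=[CH:8]\[O:9][CH2:6][C:5]#[CH:7])c1`

Take nothing on trust: begin with the drawing. C4 carries an aryl ring with a trifluoromethyl group on it, and a double bond joins C4 to C8. C8 bears the ether oxygen O9, O9 is bonded to the methylene carbon C6, and C6 stands next to the alkyne carbon C5, whose triple bond ends at the terminal carbon C7. The step as drawn is `FC(F)(F)c1cccc(/[CH:4]=[CH:8]\[O:9][CH2:6][C:5]#[CH:7])c1>>FC(F)(F)c1cccc([C@H:4]([CH:7]=[C:5]=[CH2:6])[CH:8]=[O:9])c1`. The new bond C4-C7 forms and O9-C6 breaks. The drawn product carries an aldehyde at C8 and an allene across C7, C5 and C6. As drawn, from left to right, this step is a propargyl Claisen-type [3,3]-sigmatropic rearrangement to an allene.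

What would a forecaster make of these atoms, seeing only the structures? The forecaster reasoned that both changes would belong to one cyclic movement of electrons with a single transition state. The path should then run in one stage with no intermediate. The forecaster reasoned that the aryl ring on C4 would stabilise that carbon somewhat in the transition state. It reasoned that bending the alkyne toward an allene would cost energy. The forecaster inferred a figure for the barrier from these two effects. The forecaster reasoned that cleavage toward an oxygen-stabilised fragment would be cheap. It expected the O9-C6 change to be the earlier one, with C4-C7 forming mostly after the transition state. The transition state should lie midway between reactant and product.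

Those are claims, and the calculation has to settle each of them. Unless something else is named, an energy here is an electronic energy at B3LYP-D3(BJ)/def2-SVP in the gas phase, and a barrier is counted from the minimum at the reactant end of the path. Bond orders are Wiberg bond orders in the IAO basis.

Does anything stop on the way between the two ends of the path? The blind forecast that the path would run in one stage holds: the path runs in one stage. And where does the saddle point stand? The transition state comes at 37% of the stretch of the path in which the bonds change. Is that the middle of the bond changes? The blind forecast that the transition state would be central does not hold: judged by how far the bond changes have come, the transition state is early. What exactly holds C4 to C7 there, and what holds O9 to C6? At 37% of the stretch of the path in which the bonds change the electronic energy at B3LYP-D3(BJ)/def2-SVP in the gas phase is 27.8 kcal/mol above the minimum at the reactant end of the path, with C4-C7 at 2.36 Å (bond order 0.25), O9-C6 at 1.92 Å (0.43). Do these two bonds change in step, or one behind the other? The blind forecast that O9-C6 would change before C4-C7 along the path holds: along the path C4-C7 lags behind O9-C6. O9-C6 is half changed at 35% of the stretch of the path in which the bonds change, and C4-C7 is half changed at 57% of that stretch.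

How much does the saddle point cost? The climb comes out as a barrier in electronic energy above the minimum at the reactant end of the path at ωB97M-V/def2-TZVP//B3LYP-D3(BJ)/def2-SVP in the gas phase that comes to 33.4 kcal/mol. Beside it stands a barrier in electronic energy above the minimum at the reactant end of the path at B3LYP-D3(BJ)/def2-SVP in the gas phase that comes to 27.8 kcal/mol. The blind forecast of 28.0 kcal/mol for the barrier in electronic energy above the minimum at the reactant end of the path at B3LYP-D3(BJ)/def2-SVP in the gas phase lies 0.2 kcal/mol over the calculated value and counts as a hit.

Past the saddle point, what is left of O9-C6, and how firm is C4-C7? At 96% of the stretch of the path in which the bonds change the electronic energy at B3LYP-D3(BJ)/def2-SVP in the gas phase is 2.8 kcal/mol below the minimum at the reactant end of the path, with C4-C7 at 1.61 Å (bond order 0.89), O9-C6 at 2.45 Å (0.03). The point at 96% of that stretch is not the path's end: its energy stands 15.6 kcal/mol above the minimum at the product end of the path. The calculation finds a -18.4 kcal/mol reaction energy in electronic energy between the minima at the two ends of the path at B3LYP-D3(BJ)/def2-SVP in the gas phase.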